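`C[C:9]1=[C:1](C=O)[C@H:3]2CC[C@@H:6]1[C:5]2=[O:4]`

One position varies in this series: the group on C1. Nine groups are tried there: formyl, 4-chlorophenyl, bromo, 3,5-difluorophenyl, phenyl, trifluoromethyl, methyl, chloro and fluoro. The formyl member, `C[C:9]1=[C:1](C=O)[C@H:3]2CC[C@@H:6]1[C:5]2=[O:4]`, and the fluoro member, `CC1=C(F)[C@H]2CC[C@@H]1C2=O`, show the frame that all nine share.

What do all members have in common? Each reactant holds a six-membered carbon ring with a double bond between C1 and C9, a methyl group on C9, and two methylene groups linking C3 to C6. A carbonyl carbon, C5, bridges C3 and C6, and O4 is its oxygen. The whole change, for the formyl member, is `C[C:9]1=[C:1](C=O)[C@H:3]2CC[C@@H:6]1[C:5]2=[O:4]>>C[C:9]1=[CH:6]CC[CH:3]=[C:1]1C=O.[C-:5]#[O+:4]`. C3-C5 and C6-C5 break, and C5 leaves with O4 as carbon monoxide, `[C-]#[O+]`. C3-C1 rises to a double bond, C9-C6 rises to a double bond, C5-O4 rises to a triple bond, and C1-C9 drops to a single bond. The six-membered ring stays behind as a diene, in the formyl member `CC1=CCCC=C1C=O`.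

Where does the varied group sit relative to the reacting atoms? C1 is bonded to C3, and C3 is one end of a breaking bond. C9 is bonded to C6, the end of the other breaking bond, and C9 carries its methyl group in all nine members. The variation therefore stands on the C3 side of the frame.

What do the groups have in common as drawn? They fall into three sets. In the fluoro, chloro and bromo members a halogen is bonded directly to C1. In the phenyl, 4-chlorophenyl and 3,5-difluorophenyl members a benzene ring is bonded to C1 through one of its carbons, and any halogen stands on that ring. In the methyl, trifluoromethyl and formyl members a single carbon is bonded to C1, and that carbon bears three hydrogens, three fluorines, or an oxygen and a hydrogen.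

How high is the climb from each reactant to its transition state? What follows is electronic energy at ωB97M-V/def2-TZVP on geometries from B3LYP-D3(BJ)/def2-SVP in the gas phase wherever nothing else is named, with each barrier counted from the reactant at its lowest located minimum. Begin with the formyl and 4-chlorophenyl members: the barrier in electronic energy above the reactant at its lowest located minimum at ωB97M-V/def2-TZVP//B3LYP-D3(BJ)/def2-SVP in the gas phase for the 4-chlorophenyl member, 40.5 kcal/mol, is higher than that for the formyl member, 38.0 kcal/mol. The bromo member stands beside the 3,5-difluorophenyl member: the barrier in electronic energy above the reactant at its lowest located minimum at ωB97M-V/def2-TZVP//B3LYP-D3(BJ)/def2-SVP in the gas phase for the bromo member, 38.7 kcal/mol, and that for the 3,5-difluorophenyl member, 39.2 kcal/mol, are about the same. Setting the phenyl member against the trifluoromethyl member, the barrier in electronic energy above the reactant at its lowest located minimum at ωB97M-V/def2-TZVP//B3LYP-D3(BJ)/def2-SVP in the gas phase for the phenyl member, 39.6 kcal/mol, is higher than that for the trifluoromethyl member, 38.4 kcal/mol. For the methyl and chloro members, the barrier in electronic energy above the reactant at its lowest located minimum at ωB97M-V/def2-TZVP//B3LYP-D3(BJ)/def2-SVP in the gas phase for the methyl member, 39.7 kcal/mol, is higher than that for the chloro member, 38.5 kcal/mol. The fluoro member has a barrier of 37.2 kcal/mol in electronic energy above the reactant at its lowest located minimum at ωB97M-V/def2-TZVP//B3LYP-D3(BJ)/def2-SVP in the gas phase for the fluoro member. All nine lie within a range of 3.3 kcal/mol between the lowest and the highest value of the barrier in electronic energy above the reactant at its lowest located minimum at ωB97M-V/def2-TZVP//B3LYP-D3(BJ)/def2-SVP in the gas phase in the series.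

Now the transition state itself. By bond order is meant the Wiberg bond order in the IAO basis, by charge the IAO charge, at B3LYP-D3(BJ)/def2-SVP. The transition state is central in all nine members.

How do the two breaking bonds compare in length there? With the formyl group on C1, C6-C5 at the transition state of the formyl member, 2.23 Å, is longer than C3-C5, 2.01 Å. With the trifluoromethyl group, C6-C5 at the transition state of the trifluoromethyl member, 2.13 Å, is longer than C3-C5, 2.06 Å, and with the methyl group, C3-C5 at the transition state of the methyl member, 2.08 Å, and C6-C5, 2.09 Å, are about the same. Turning to the members with a benzene ring, C3-C5 at the transition state of the phenyl member, 2.04 Å, is shorter than C6-C5, 2.16 Å, C6-C5 at the transition state of the 3,5-difluorophenyl member, 2.16 Å, is longer than C3-C5, 2.04 Å, and C3-C5 at the transition state of the 4-chlorophenyl member, 2.11 Å, and C6-C5, 2.10 Å, are about the same. Among the heavier halogens, C3-C5 at the transition state of the bromo member, 2.09 Å, and C6-C5, 2.11 Å, are about the same, and C3-C5 at the transition state of the chloro member, 2.09 Å, and C6-C5, 2.10 Å, are about the same. For the fluoro group, C6-C5 at the transition state of the fluoro member, 2.01 Å, is shorter than C3-C5, 2.16 Å.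

Four members have a further fact to add. At the transition state of the 4-chlorophenyl member, C3-C5 and C6-C5 are about equally far along, and at the transition state of the methyl member, C6-C5 and C3-C5 are about equally far along. Among the halogen members, C6-C5 and C3-C5 are about equally far along at the transition state of the bromo member, and C6-C5 and C3-C5 are about equally far along at the transition state of the chloro member.

Does the C3-C5 distance go along with the barrier?

Among the nine members, in eight of the twelve pairs that differ in both, the lower barrier in electronic energy above the reactant at its lowest located minimum at ωB97M-V/def2-TZVP//B3LYP-D3(BJ)/def2-SVP in the gas phase goes with the longer C3-C5 distance at the transition state, in the other four with the shorter: the two do not go one way together; in seven further pairs the barrier differs though that distance does not.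

And the C6-C5 distance?

Among the nine members, in eight of the fourteen pairs that differ in both, the lower barrier in electronic energy above the reactant at its lowest located minimum at ωB97M-V/def2-TZVP//B3LYP-D3(BJ)/def2-SVP in the gas phase goes with the shorter C6-C5 distance at the transition state, in the other six with the longer: the two do not go one way together; in five further pairs the barrier differs though that distance does not.

Now the reaction energies, set by set as drawn. For the halogens on C1, the calculation has a reaction energy for the fluoro member of 5.6 kcal/mol in electronic energy between the separate, relaxed molecules of the two sides at ωB97M-V/def2-TZVP//B3LYP-D3(BJ)/def2-SVP in the gas phase, a reaction energy for the chloro member of 8.5 kcal/mol in electronic energy between the separate, relaxed molecules of the two sides at ωB97M-V/def2-TZVP//B3LYP-D3(BJ)/def2-SVP in the gas phase and a reaction energy for the bromo member of 9.0 kcal/mol in electronic energy between the separate, relaxed molecules of the two sides at ωB97M-V/def2-TZVP//B3LYP-D3(BJ)/def2-SVP in the gas phase. The three members with a benzene ring on C1 come with a reaction energy for the phenyl member of 10.3 kcal/mol in electronic energy between the separate, relaxed molecules of the two sides at ωB97M-V/def2-TZVP//B3LYP-D3(BJ)/def2-SVP in the gas phase, a reaction energy for the 4-chlorophenyl member of 10.1 kcal/mol in electronic energy between the separate, relaxed molecules of the two sides at ωB97M-V/def2-TZVP//B3LYP-D3(BJ)/def2-SVP in the gas phase and a reaction energy for the 3,5-difluorophenyl member of 9.9 kcal/mol in electronic energy between the separate, relaxed molecules of the two sides at ωB97M-V/def2-TZVP//B3LYP-D3(BJ)/def2-SVP in the gas phase. The groups joined through a single carbon bring a reaction energy for the methyl member of 9.4 kcal/mol in electronic energy between the separate, relaxed molecules of the two sides at ωB97M-V/def2-TZVP//B3LYP-D3(BJ)/def2-SVP in the gas phase, a reaction energy for the trifluoromethyl member of 7.9 kcal/mol in electronic energy between the separate, relaxed molecules of the two sides at ωB97M-V/def2-TZVP//B3LYP-D3(BJ)/def2-SVP in the gas phase and a reaction energy for the formyl member of 8.8 kcal/mol in electronic energy between the separate, relaxed molecules of the two sides at ωB97M-V/def2-TZVP//B3LYP-D3(BJ)/def2-SVP in the gas phase.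

Does the reaction energy go along with the barrier here?

Among the nine members, in every pair that differs in both, the lower barrier in electronic energy above the reactant at its lowest located minimum at ωB97M-V/def2-TZVP//B3LYP-D3(BJ)/def2-SVP in the gas phase goes with the lower reaction energy between the separate, relaxed molecules of the two sides; in three further pairs the barrier differs though the reaction energy does not.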